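What sits on the reacting atoms of `C/[CH:4]=[N+:1](/C)[O-:6].CN(C)C(=O)C[C:5]#[CH:3]>>CN(C)C(=O)C[C:5]1=[CH:3][O:6][N:1](C)[C@H:4]1C`? In the left-hand molecule C4 carries a methyl group and a hydrogen, N1 carries a methyl group and a formal positive charge, and O6 carries a formal negative charge. In its partner C3 is the terminal alkyne carbon and bears a hydrogen. C5 bears a methylene group, and that methylene leads on to the dimethylamide group. The product as drawn has a five-membered ring. The new bonds in it are C4-C5 and O6-C3.

As drawn, from left to right, this step is a 1,3-dipolar cycloaddition of a nitrone to an alkyne.

What could be foretold from the drawing alone? The forecaster reasoned that the methylene group kept the amide from acting on the alkyne. It thought the methyl groups of the nitrone would help only a little. The forecaster judged the orientation that sets the internal alkyne carbon against C4 to be the less comfortable one. It expected a barrier like that of an unactivated addition. The forecaster reasoned that the new sigma bonds would outweigh the lost pi bonds. It expected the weak nitrogen-oxygen single bond of the product to hold that gain back somewhat.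

Before any energy can mean anything, its terms have to be fixed. The level is ωB97M-V/def2-TZVP//B3LYP-D3(BJ)/def2-SVP in the gas phase, the energies are given in electronic energy and a barrier is counted from the separated molecules, unless something else is named.

How high, then, is the saddle point? The calculation arrives at a barrier that comes to 12.8 kcal/mol in electronic energy above the separated molecules at ωB97M-V/def2-TZVP//B3LYP-D3(BJ)/def2-SVP in the gas phase. The blind forecast of 18.0 kcal/mol for the barrier in electronic energy above the separated molecules at ωB97M-V/def2-TZVP//B3LYP-D3(BJ)/def2-SVP in the gas phase proved 5.2 kcal/mol too high.

Does that number depend on where the count begins? The two partners can also start from the complex that they form, and that zero brings a barrier that comes to 21.6 kcal/mol in electronic energy above the complex of the two partners at ωB97M-V/def2-TZVP//B3LYP-D3(BJ)/def2-SVP in the gas phase.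

How far apart do the two zeros lie on the method that built the geometries? Counted from the complex of the two partners the barrier in electronic energy at B3LYP-D3(BJ)/def2-SVP in the gas phase is 11.2 kcal/mol higher than counted from the separated molecules. Keep basis-set superposition in mind: with a double-zeta basis, partners that sit close use each other's basis functions, so the complex and the saddle point both come out a few kcal/mol too low relative to the separated molecules.

What happens if the structures stay fixed and only the method changes? Level after level on the same structures (the saddle point and the minima on both sides, from B3LYP-D3(BJ)/def2-SVP), the barrier in electronic energy above the separated molecules in the gas phase reads 7.1 kcal/mol at B3LYP-D3(BJ)/def2-SVP, 16.0 kcal/mol at B3LYP/6-31G(d), 9.6 kcal/mol at ωB97X-D/def2-SVP and 12.8 kcal/mol at ωB97M-V/def2-TZVP. Two of these can be checked as shifts. Set against B3LYP-D3(BJ)/def2-SVP, B3LYP/6-31G(d)//B3LYP-D3(BJ)/def2-SVP raises the barrier, counted from the separated molecules, by 8.9 kcal/mol; both barriers are in electronic energy in the gas phase. Set against B3LYP-D3(BJ)/def2-SVP, ωB97X-D/def2-SVP//B3LYP-D3(BJ)/def2-SVP raises the barrier, counted from the separated molecules, by 2.5 kcal/mol; both barriers are in electronic energy in the gas phase.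

What does a continuum around the molecules do to the count? Two media were tried, each in two models. The barrier, counted from the separated molecules, rises by 2.8 kcal/mol on the way from the gas phase into a conductor-like polarizable continuum model of toluene, at B3LYP-D3(BJ)/def2-SVP, in electronic energy, and the barrier, counted from the separated molecules, rises by 3.1 kcal/mol on the way from the gas phase into the SMD (solvation model based on density) continuum model of toluene, at B3LYP-D3(BJ)/def2-SVP, in electronic energy. The barrier, counted from the separated molecules, rises by 5.3 kcal/mol on the way from the gas phase into a conductor-like polarizable continuum model of acetonitrile, at B3LYP-D3(BJ)/def2-SVP, in electronic energy, and the barrier, counted from the separated molecules, rises by 5.0 kcal/mol on the way from the gas phase into the SMD (solvation model based on density) continuum model of acetonitrile, at B3LYP-D3(BJ)/def2-SVP, in electronic energy.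

Where does the step lead? The path ends with a reaction energy that comes to -40.1 kcal/mol in electronic energy between the minima at the two ends of the path at ωB97M-V/def2-TZVP//B3LYP-D3(BJ)/def2-SVP in the gas phase. The geometry's method gives a reaction energy that comes to -38.2 kcal/mol in electronic energy between the minima at the two ends of the path at B3LYP-D3(BJ)/def2-SVP in the gas phase. The calculation also yields a reaction energy that comes to -48.8 kcal/mol in electronic energy between the separate, relaxed molecules of the two sides at ωB97M-V/def2-TZVP//B3LYP-D3(BJ)/def2-SVP in the gas phase. The blind forecast of -38.0 kcal/mol for the reaction energy in electronic energy between the separate, relaxed molecules of the two sides at ωB97M-V/def2-TZVP//B3LYP-D3(BJ)/def2-SVP in the gas phase proved 10.8 kcal/mol too high.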